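`C[C:1](=[O:4])/[CH:8]=[C:5](/C(F)F)[CH3:6]`

The bonds to make and break, H6-O4 and H6-C6, are read from `C[C:1](=[O:4])/[CH:8]=[C:5](/C(F)F)[CH3:6]>>C/[C:1]([OH:4])=[CH:8]/[C:5](C(F)F)=[CH2:6]`. The step drawn here, read from left to right, is a [1,5] sigmatropic shift of hydrogen from a methyl group, cis to the carbonyl group, to the oxygen of an enone or enal, giving a dienol.

The reactant is a methyl ketone: C1 carries a methyl group, is double-bonded to O4 and is joined to C8, which bears one hydrogen. C8 is double-bonded to C5, and C5 carries a difluoromethyl group and the methyl carbon C6. H6 leaves C6 and passes to O4. C6-C5 rises to a double bond, C5-C8 drops to a single bond, C8-C1 rises to a double bond, and C1-O4 drops to a single bond. In the product, O4 is a hydroxyl oxygen on C1, and C6 is a methylene end on C5.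

Barriers are heights above the reactant at its lowest located minimum; the structures are the gas-phase ones throughout, and a solvent model is laid on them in single-point calculations; barriers are told in electronic energy, at B3LYP-D3(BJ)/def2-SVP. This step's barrier stands at 28.8 kcal/mol in the gas phase and at 30.2 kcal/mol in a conductor-like polarizable continuum model of acetonitrile: a change of +1.4 kcal/mol. With 169 steps of this class counted, eight of ten shifts lie from +0.7 kcal/mol to +1.5 kcal/mol, around a median of +1.1 kcal/mol; this step, itself counted, lies within that span. Turning to a further step of this class, its barrier in the gas phase plus 1.1 kcal/mol stands for the one in the conductor-like model of acetonitrile; the margin on that is 0.4 kcal/mol, the farthest that the span runs from its median; the margin speaks of the shift alone and leaves open whether the continuum model is right. Carried out on this step, the rule gives 28.8 kcal/mol plus 1.1 kcal/mol, that is 29.9 kcal/mol, while the conductor-like model of acetonitrile gives 30.2 kcal/mol; the two lie 0.3 kcal/mol apart, inside the margin; the barrier in the gas phase, left as it is, lies 1.4 kcal/mol from the value computed in the conductor-like model of acetonitrile.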